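`CC(C)(C)[C:8]([S:7][CH2:5][CH:4]=[CH2:2])=[CH2:3]`

Both reactants share the same reacting frame. Sulfur S7 links C8 to an allyl chain running from C5 through C4 to the methylene end C2, and C8 also holds the methylene end C3 by a double bond. The one difference is the group on C8. In the tert-butyl member `[CH2:2]=[CH:4][CH2:5][S:7][C:8](=[CH2:3])C(C)(C)C` a quaternary carbon is bonded directly to C8. In the (methoxycarbonyl)methyl member `[CH2:2]=[CH:4][CH2:5][S:7][C:8](=[CH2:3])CC(=O)OC` a methylene stands on C8 and carries the ester group one atom further off. C8 belongs to the ring of six reacting atoms in the chair transition state of each member. As drawn, C3-C2 forms and S7-C5 breaks, while C8-S7 rises to a double bond and C3-C8 drops to a single bond; C5-C4 rises to a double bond and C4-C2 drops to a single bond. The varied group stands on an atom that neither gains nor loses a neighbour, and that atom is bonded to both S7 and C3.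

The forecaster reasoned that a tert-butyl group branched right at C8 would find room as the angles around C8 open in the chair transition state. It also expected the alkyl group to donate electron density into the forming carbon-sulfur double bond. The forecaster thought that the lowest reactant minimum of the (methoxycarbonyl)methyl member would have the ester carbonyl folded back toward the sulfur, and that this contact would count against the barrier. The ester should also withdraw electron density and disfavour the transition state. The forecaster concluded that the tert-butyl barrier would lie below the other and estimated the gap between them.

Energies are given in electronic energy at ωB97M-V/def2-TZVP//B3LYP-D3(BJ)/def2-SVP in the gas phase, unless something else is named, and a barrier is counted from the reactant at its lowest located minimum. The blind forecast that the tert-butyl member would have the lower barrier does not hold: the barrier in electronic energy above the reactant at its lowest located minimum at ωB97M-V/def2-TZVP//B3LYP-D3(BJ)/def2-SVP in the gas phase for the tert-butyl member, 25.9 kcal/mol, is higher than that for the (methoxycarbonyl)methyl member, 24.0 kcal/mol. On the size of the gap, the blind forecast of 1.5 kcal/mol for the gap by which the tert-butyl member would lie below the other, both barriers taken in electronic energy above the reactant at its lowest located minimum at ωB97M-V/def2-TZVP//B3LYP-D3(BJ)/def2-SVP in the gas phase, came out 3.4 kcal/mol too large. With the (methoxycarbonyl)methyl group on C8 in place of tert-butyl, the barrier in electronic energy above the reactant at its lowest located minimum at ωB97M-V/def2-TZVP//B3LYP-D3(BJ)/def2-SVP in the gas phase of the (methoxycarbonyl)methyl member lies 1.9 kcal/mol below that of the tert-butyl member.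

The forming bond C3-C2 and the breaking bond S7-C5 are the two to examine at each transition state. By bond order is meant the Wiberg bond order in the IAO basis, at B3LYP-D3(BJ)/def2-SVP. Side by side, the two members are about the same in the mean share of their change in bond order that the two forming and breaking bonds have made, the share of its change in bond order that C3-C2 has made, the share of its change in bond order that S7-C5 has made and the synchronicity, all at the transition state. The transition state is central in both members. For the place where the step ends, the reaction energy in electronic energy between the separate, relaxed molecules of the two sides at ωB97M-V/def2-TZVP//B3LYP-D3(BJ)/def2-SVP in the gas phase for the tert-butyl member, -4.3 kcal/mol, and that for the (methoxycarbonyl)methyl member, -3.6 kcal/mol, are about the same. On the energies of the geometry optimisations themselves, the barrier in electronic energy above the reactant at its lowest located minimum at B3LYP-D3(BJ)/def2-SVP in the gas phase for the tert-butyl member, 18.9 kcal/mol, is higher than that for the (methoxycarbonyl)methyl member, 16.7 kcal/mol.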